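Two structures open this case. In `Br[C:6]([CH:5]=[CH2:4])=[CH2:1]` a bromine atom sits on C6, the carbon that carries the methylene end C1 and is bonded to C5, and C5 in turn carries the methylene end C4. In `C/[N:2]=[CH:8]/c1cccc(F)c1` a methyl group sits on N2, and C8 carries a phenyl ring with a fluorine atom in the meta position. The step as drawn runs `Br[C:6]([CH:5]=[CH2:4])=[CH2:1].C/[N:2]=[CH:8]/c1cccc(F)c1>>C[N:2]1[CH2:1][C:6](Br)=[CH:5][CH2:4][C@H:8]1c1cccc(F)c1`. As drawn, from left to right, this step is a hetero-Diels-Alder reaction of a diene with a heterodienophile. C4-C8 forms and C1-N2 forms. In the same step C5-C6 rises to a double bond, C4-C5 drops to a single bond, C6-C1 drops to a single bond and C8-N2 drops to a single bond. The bromine atom stays on C6 and the methyl group stays on N2 in the six-membered ring of the product. At the saddle point the reacting atoms form a ring of six atoms, and the shape is exo.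

The saddle point and the minima on both sides were optimised at B3LYP-D3(BJ)/def2-SVP, and each other level discussed here is a single point on those geometries. How high is the barrier at the geometry's own level, and what is the reaction energy there? How far do these two numbers differ from level to level? Here the level is B3LYP-D3(BJ)/def2-SVP in the gas phase, energies are told in electronic energy and a barrier is measured from the separated molecules, save where something else is named. For the step in question the calculation arrives at a barrier of 14.2 kcal/mol at B3LYP-D3(BJ)/def2-SVP in the gas phase, in electronic energy, above the separated molecules. Beside it stands a reaction energy of -31.6 kcal/mol at B3LYP-D3(BJ)/def2-SVP in the gas phase, in electronic energy, between the separate, relaxed molecules of the two sides.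

What do the single points give with B3LYP/6-31G(d)? The answer for the saddle point is a barrier of 25.4 kcal/mol at B3LYP/6-31G(d)//B3LYP-D3(BJ)/def2-SVP in the gas phase, in electronic energy, above the separated molecules. For the product side there is a reaction energy of -21.5 kcal/mol at B3LYP/6-31G(d)//B3LYP-D3(BJ)/def2-SVP in the gas phase, in electronic energy, between the separate, relaxed molecules of the two sides. Going from B3LYP-D3(BJ)/def2-SVP to B3LYP/6-31G(d)//B3LYP-D3(BJ)/def2-SVP, in electronic energy in the gas phase, raises the barrier, counted from the separated molecules, by 11.2 kcal/mol.

And with B3LYP-D3(BJ)/6-31G(d)? Here the saddle point lies at a barrier of 14.5 kcal/mol at B3LYP-D3(BJ)/6-31G(d)//B3LYP-D3(BJ)/def2-SVP in the gas phase, in electronic energy, above the separated molecules. The product side comes with a reaction energy of -30.9 kcal/mol at B3LYP-D3(BJ)/6-31G(d)//B3LYP-D3(BJ)/def2-SVP in the gas phase, in electronic energy, between the separate, relaxed molecules of the two sides. Going from B3LYP-D3(BJ)/def2-SVP to B3LYP-D3(BJ)/6-31G(d)//B3LYP-D3(BJ)/def2-SVP, in electronic energy in the gas phase, moves the barrier, counted from the separated molecules, by 0.3 kcal/mol: the two values count as about the same.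

The next single point uses B3LYP-D3(BJ)/def2-TZVP. It yields a barrier of 18.3 kcal/mol at B3LYP-D3(BJ)/def2-TZVP//B3LYP-D3(BJ)/def2-SVP in the gas phase, in electronic energy, above the separated molecules. Alongside stands a reaction energy of -24.3 kcal/mol at B3LYP-D3(BJ)/def2-TZVP//B3LYP-D3(BJ)/def2-SVP in the gas phase, in electronic energy, between the separate, relaxed molecules of the two sides. Going from B3LYP-D3(BJ)/def2-SVP to B3LYP-D3(BJ)/def2-TZVP//B3LYP-D3(BJ)/def2-SVP, in electronic energy in the gas phase, raises the barrier, counted from the separated molecules, by 4.1 kcal/mol.

Two levels of another name remain, ωB97X-D/def2-SVP and ωB97X-D/def2-TZVP. The calculation with the former supplies a barrier of 17.7 kcal/mol at ωB97X-D/def2-SVP//B3LYP-D3(BJ)/def2-SVP in the gas phase, in electronic energy, above the separated molecules. The reaction as a whole then carries a reaction energy of -39.8 kcal/mol at ωB97X-D/def2-SVP//B3LYP-D3(BJ)/def2-SVP in the gas phase, in electronic energy, between the separate, relaxed molecules of the two sides. Going from B3LYP-D3(BJ)/def2-SVP to ωB97X-D/def2-SVP//B3LYP-D3(BJ)/def2-SVP, in electronic energy in the gas phase, raises the barrier, counted from the separated molecules, by 3.5 kcal/mol. The latter supplies a barrier of 21.3 kcal/mol at ωB97X-D/def2-TZVP//B3LYP-D3(BJ)/def2-SVP in the gas phase, in electronic energy, above the separated molecules. Its entry for the whole reaction is a reaction energy of -32.9 kcal/mol at ωB97X-D/def2-TZVP//B3LYP-D3(BJ)/def2-SVP in the gas phase, in electronic energy, between the separate, relaxed molecules of the two sides. Going from B3LYP-D3(BJ)/def2-SVP to ωB97X-D/def2-TZVP//B3LYP-D3(BJ)/def2-SVP, in electronic energy in the gas phase, raises the barrier, counted from the separated molecules, by 7.1 kcal/mol.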